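You have one bond to silicon to make and one to break: in `c1ccc(C/[CH:9]=[CH:4]\[CH2:7][SiH3:8])cc1>>c1ccc(C[C@H:9]([SiH3:8])[CH:4]=[CH2:7])cc1`, Si8-C9 forms and Si8-C7 breaks. As drawn, from left to right, this step is a 1,3-silyl shift of an allylsilane.

What are you looking at on the left? You see a neutral molecule with no formal charge on any atom, built around a chain of three carbons. C9 and C4 share a double bond, drawn cis, and each carries one hydrogen. C7 is a methylene carbon joined to C4, and it carries the silyl group, whose silicon, Si8, has three hydrogens of its own. C9 carries a benzyl group: one methylene carbon that links the chain to a phenyl ring of six carbons.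

How far apart are the two ends of the change? Follow the chain and you count three bonds: Si8-C7, C7-C4 and C4-C9. Si8 starts at one end of that path, and C9 is the atom at the other end.

And what becomes of the double bond? In the same step, C4-C9 drops to a single bond and C7-C4 rises to a double bond. The benzyl group and the three hydrogens on Si8 stay in place on both sides of the arrow.

What is new on the right? C9 now bears the silyl group, its hydrogen, the benzyl group and C4, which makes it a stereocentre, drawn with one defined configuration. C7 is now a methylene end, doubly bonded to C4, which keeps its one hydrogen.

Gas phase, electronic energies, barriers from the reactant at its lowest located minimum; the geometries come from B3LYP-D3(BJ)/def2-SVP. -1.4 kcal/mol: by so much this step's barrier moves from B3LYP-D3(BJ)/def2-SVP, 51.8 kcal/mol, to B3LYP-D3(BJ)/def2-TZVP, 50.4 kcal/mol. Eight of ten of the 138 steps of its class computed alike show a move between -1.6 kcal/mol and -0.9 kcal/mol, with a median of -1.3 kcal/mol: this step lies inside that span. What to allow for on a next step of this class computed alike: 0.4 kcal/mol around the barrier at B3LYP-D3(BJ)/def2-SVP with the class's median added, as in eight of ten or more of these steps. On this step itself 51.8 kcal/mol with the median added gives 50.5 kcal/mol, 0.1 kcal/mol from the 50.4 kcal/mol at B3LYP-D3(BJ)/def2-TZVP: within that allowance; with nothing added the two barriers lie 1.4 kcal/mol apart; this step is itself among the 138 steps counted.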